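The bonds to be made and broken are read off the labelled reaction `[H]/N=[CH:9]\C.C=[C:7](C)[NH2:3]>>C=[CH:7]C.[H]/N=[C:9](\C)[NH2:3]`: C7-H9 forms, N3-C9 forms, C9-H9 breaks and C7-N3 breaks. In this step, as in every member of its class, a carbon-hydrogen bond forms, a carbon-nitrogen bond forms, a carbon-hydrogen bond breaks and a carbon-nitrogen bond breaks; the members are steps that start from two molecules, all from a public data set and recomputed here. Membership goes by the changing bonds and by which of them share an atom, not by what else the molecules bear; the largest member has 9 non-hydrogen atoms. One reactant is the imine `[H]/N=[CH:9]\C`. Its C9 is the carbon of the carbon-nitrogen double bond and bears the hydrogen H9 and a methyl group, while the imine nitrogen carries a hydrogen of its own. The other reactant is the enamine `C=[C:7](C)[NH2:3]`. Its C7 is the inner carbon of a carbon-carbon double bond with a methylene end, and it bears a methyl group and the amino nitrogen N3, which carries two hydrogens. The hydrogen H9 leaves C9 and ends on C7, and the amino nitrogen N3 leaves C7 and ends on C9, each atom exchanging one carbon for the other. At the saddle point the reacting atoms C7, H9, C9 and N3 form a ring of four atoms. The products are propene `C=[CH:7]C`, whose C7 now bears the former H9 where the amino group stood, and the amidine `[H]/N=[C:9](\C)[NH2:3]`, whose C9 now bears N3 in place of H9, beside its imine nitrogen and methyl group. The two barriers told here count from the separated molecules; in this class two molecules meet at the saddle point; all at B3LYP-D3(BJ)/def2-SVP, geometries and harmonic frequencies too, as ideal gases at 298.15 K and 1 atm each. A free energy of activation holds more than the electronic barrier: the changes in zero-point energy and thermal enthalpy, and the entropy change times minus the temperature. In electronic energy the barrier is 71.0 kcal/mol, in free energy 82.8 kcal/mol: this step's correction comes to +11.8 kcal/mol. The entropy term alone comes to +13.6 kcal/mol: at the saddle point two molecules move as one unit, and free motion has turned into vibration. 60 of this class's steps give a median correction of +11.3 kcal/mol; their middle four fifths span +8.1 kcal/mol to +12.3 kcal/mol; the step told here lies inside that range. A margin of 3.2 kcal/mol around the electronic barrier plus 11.3 kcal/mol took in at least four in five of these steps: keep it for a further step. On this step the rule predicts 82.3 kcal/mol, the calculation finds 82.8 kcal/mol, 0.5 kcal/mol away, inside the margin.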